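The reaction as drawn is `O=C[C:1]([CH:8]=[CH2:5])=[CH2:3].c1cc(C[CH:2]=[O:6])ccn1>>O=C[C:1]1=[CH:8][CH2:5][O:6][C@@H:2](Cc2ccncc2)[CH2:3]1`. The diene `O=C[C:1]([CH:8]=[CH2:5])=[CH2:3]` meets the aldehyde `c1cc(C[CH:2]=[O:6])ccn1`: the diene end C3 bonds to the carbonyl carbon C2, and the other diene end C5 bonds to the carbonyl oxygen O6. Two bonds form, C3-C2 and C5-O6, and a six-membered ring closes. As drawn, C1-C8 rises to a double bond, while C3-C1, C8-C5 and C2-O6 each drop to a single bond. The second member replaces the formyl group on C1 by a chlorine atom, giving the diene `[CH2:5]=[CH:8][C:1](=[CH2:3])Cl`. C1 stands in neither new bond; it is joined directly to C3 and C8.

From the structures one would expect the aldehyde carbonyl to act as the electron-poor partner, with a barrier that should fall as the diene becomes richer. The chloro group should leave the diene nucleophilic and should make C3 the end best placed to attack C2. The formyl group would drain density from the diene and would stabilize the free diene by conjugation. It should also leave C3 a poor nucleophile toward C2. The forecaster reasoned that two electron-poor partners would be a mismatched pair. The forecaster concluded that the chloro member would have the lower barrier by a clear margin.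

Unless the sentence names something else, read every energy as electronic energy at ωB97M-V/def2-TZVP on geometries from B3LYP-D3(BJ)/def2-SVP in the gas phase and every barrier as measured from the separated molecules. For the ordering of the two members, the blind forecast that the chloro member would have the lower barrier does not hold: the barrier in electronic energy above the separated molecules at ωB97M-V/def2-TZVP//B3LYP-D3(BJ)/def2-SVP in the gas phase for the chloro member, 22.8 kcal/mol, is higher than that for the formyl member, 21.7 kcal/mol. On the size of the gap, the blind forecast of 4.0 kcal/mol for the gap by which the chloro member would lie below the other, both barriers taken in electronic energy above the separated molecules at ωB97M-V/def2-TZVP//B3LYP-D3(BJ)/def2-SVP in the gas phase, came out 5.1 kcal/mol too large. Between the two members, the barrier in electronic energy above the separated molecules at ωB97M-V/def2-TZVP//B3LYP-D3(BJ)/def2-SVP in the gas phase of the formyl member lies 1.1 kcal/mol below that of the chloro member.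

The group on C1 stands beside C3, and the bond to ask about then is C3-C2. In the optimised structures, C3-C2 at the transition state of the chloro member, 2.07 Å, is longer than that bond at the transition state of the formyl member, 2.01 Å. At the other diene end, C5-O6 at the transition state of the formyl member, 2.08 Å, is longer than that bond at the transition state of the chloro member, 2.02 Å. How far the two bonds have come is read from bond orders: the bond orders are of Wiberg's kind, in the IAO basis, at B3LYP-D3(BJ)/def2-SVP. With that scheme in hand, the mean share of their change in bond order that the two forming bonds have made at the transition state of the chloro member, 41%, and that at the transition state of the formyl member, 41%, are about the same. How evenly the two bonds change comes next: the synchronicity at the transition state of the formyl member, 0.82, is smaller than that at the transition state of the chloro member, 0.88. Along the path, the transition state is central in both members. At the product end of the step, the reaction energy in electronic energy between the separate, relaxed molecules of the two sides at ωB97M-V/def2-TZVP//B3LYP-D3(BJ)/def2-SVP in the gas phase for the formyl member, -31.8 kcal/mol, is lower than that for the chloro member, -30.2 kcal/mol.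

Which distance at the transition state goes with the barrier in this pair? In this pair the lower barrier in electronic energy above the separated molecules at ωB97M-V/def2-TZVP//B3LYP-D3(BJ)/def2-SVP in the gas phase goes with the longer C5-O6 distance at the transition state.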